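The problem as set: for `N#C[C@@H:3](CN)[NH2:9]>>N#C[C-:3](CN)[NH3+:9]`, treated at B3LYP-D3(BJ)/def2-SVP in the gas phase, what is the barrier, taken as electronic energy and counted from the minimum at the reactant end of the path? How long is each forming or breaking bond at the transition state?

The drawn structures settle the bookkeeping. H3 sits on C3, which also carries the cyano group, the aminomethyl group and the amino nitrogen N9. C3-H3 breaks and N9-H3 forms, leaving a formal negative charge on C3 and a formal positive charge on N9. C3 and N9 are themselves bonded, so the reacting atoms form a ring of three.

From the structures alone, the forecaster reasoned that a hydrogen passing between two directly bonded atoms should have both of its partial bonds stretched beyond their normal lengths, which should make the barrier high. An unstabilised charge-separated product should raise it further, while the cyano group might relieve it by spreading the developing negative charge. The forecaster also expected a product-like saddle point, with the nitrogen-hydrogen distance the shorter of the two.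

At this level the calculation gives a barrier of 64.8 kcal/mol in electronic energy above the minimum at the reactant end of the path. On the energy: the forecast of 55.0 kcal/mol for the barrier in electronic energy came out 9.8 kcal/mol too low. The saddle point shows N9-H3 at 1.17 Å and C3-H3 at 1.38 Å at the transition state. On the forming bond, the forecast of 1.27 Å for N9-H3 came out 0.10 Å too long, which counts as a hit. On the breaking bond, the forecast of 1.42 Å for C3-H3 came out 0.04 Å too long, which counts as a hit.

To sum up, the barrier is 64.8 kcal/mol in electronic energy, counted from the reactant, at B3LYP-D3(BJ)/def2-SVP in the gas phase. At the saddle point N9-H3 is 1.17 Å and C3-H3 is 1.38 Å.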